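You start with the bonds. Put the azide `N#CC[N:4]=[N+:1]=[N-:9]` beside the alkene `C[C:8](C)=[CH:5]C1CC1`, and the job is to make two new bonds, each from one end of the chain N4, N1, N9 to one of the carbons C5 and C8. In the products, C5-C8 is a single bond, and so is N4-N1.

What sits at those ends? N4 carries the cyanomethyl group, N1 stands in the middle of the chain with the formal plus charge, and N9 is the unsubstituted terminal nitrogen with the formal minus charge. On the alkene, C8 carries two methyl groups, while C5 carries one hydrogen and the cyclopropyl ring.

Two pairings are open to you. Pair C8 with N9 and C5 with N4, and you have the methyl-bearing carbon at terminal nitrogen path: `N#CC[N:4]=[N+:1]=[N-:9].C[C:8](C)=[CH:5]C1CC1>>C[C:8]1(C)[N:9]=[N:1][N:4](CC#N)[C@H:5]1C1CC1`. Its product, `C[C:8]1(C)[N:9]=[N:1][N:4](CC#N)[C@H:5]1C1CC1`, has the cyclopropyl ring on C5 right next to N4 and its cyanomethyl group. Pair C8 with N4 and C5 with N9, and you have the methyl-bearing carbon at substituted nitrogen path: `N#CC[N:4]=[N+:1]=[N-:9].C[C:8](C)=[CH:5]C1CC1>>C[C:8]1(C)[N:4](CC#N)[N:1]=[N:9][C@@H:5]1C1CC1`. Its product, `C[C:8]1(C)[C@@H:5](C2CC2)[N:9]=[N:1][N:4]1CC#N`, has the two methyl groups on C8 right next to N4 and its cyanomethyl group. Each product is a ring of five atoms holding a nitrogen-nitrogen double bond.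

What is open, then? Which pairing has the lower barrier? How do the two transition states compare? Which product lies lower in energy?

Follow each pairing to its saddle point. At each transition state the reacting atoms form a ring of five atoms: N4, N1, N9, C8 and C5. How long are the two new bonds there? Look at the pairing of C8 with N9: N4-C5 at the transition state of the methyl-bearing carbon at terminal nitrogen path, 2.25 Å, is longer than N9-C8, 2.14 Å. Now turn to the pairing of C8 with N4: N4-C8 at the transition state of the methyl-bearing carbon at substituted nitrogen path, 2.24 Å, is longer than N9-C5, 2.14 Å.

One note before the heights: the setting, unless another is named: electronic energy, ωB97M-V/def2-TZVP//B3LYP-D3(BJ)/def2-SVP, the gas phase, with a barrier measured from the separated molecules. How high do the two saddle points stand? Going from the methyl-bearing carbon at terminal nitrogen path to the methyl-bearing carbon at substituted nitrogen path raises the barrier in electronic energy above the separated molecules at ωB97M-V/def2-TZVP//B3LYP-D3(BJ)/def2-SVP in the gas phase by 1.8 kcal/mol, from 17.6 kcal/mol to 19.4 kcal/mol. On the fork itself, the methyl-bearing carbon at terminal nitrogen path is favoured over the methyl-bearing carbon at substituted nitrogen path, of the paths computed.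

What can you say about the two transition states side by side? Before you compare how far the bonds have come, note that bond orders are Wiberg bond orders in the IAO basis, at B3LYP-D3(BJ)/def2-SVP. In the calculation, the transition state is early in both paths, and the two paths are about the same in the mean share of their change in bond order that the two forming bonds have made and the synchronicity, all at the transition state.

Now the products at the end of each path. For these two rings, the reaction energy in electronic energy between the separate, relaxed molecules of the two sides at ωB97M-V/def2-TZVP//B3LYP-D3(BJ)/def2-SVP in the gas phase on the methyl-bearing carbon at terminal nitrogen path, -38.1 kcal/mol, is lower than that on the methyl-bearing carbon at substituted nitrogen path, -34.2 kcal/mol. And the level used for the geometries? It has barriers of its own: the barrier in electronic energy above the separated molecules at B3LYP-D3(BJ)/def2-SVP in the gas phase on the methyl-bearing carbon at terminal nitrogen path, 11.1 kcal/mol, is lower than that on the methyl-bearing carbon at substituted nitrogen path, 12.8 kcal/mol.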